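The question: for the step `C[C:2](C)=[O+:8][O-:4].C1COC(C[OH:6])O1>>C[C:2](C)([O:8][OH:4])[O:6]CC1OCCO1`, how high is the barrier, how long are the changing bonds at the transition state, and where on the path does that transition state lie?

The forecaster could see the two structures, the bonds that change, the level of theory, the medium and what was asked; it could see no number of the calculation. As drawn, from left to right, this step is a gas-phase addition of the O-H bond of a single water or alcohol molecule across a carbonyl oxide. Partner A is `C[C:2](C)=[O+:8][O-:4]`, which bears C2, O4 and O8, and partner B is `[OH:6]CC1OCCO1`, which bears H6 and O6. The drawing of partner A shows two methyl groups on C2, which is double-bonded to O8. O8 stands between C2 and O4, with the formal positive charge on O8 and the formal negative charge on O4. In partner B, O6 sits on a methylene group attached to the ring carbon between the two ring oxygens. That ring holds five atoms, two of them oxygen. C2-O6 forms, O4-H6 forms and O6-H6 breaks, while C2-O8 drops to a single bond. In the product C2 carries two methyl groups, O8 and O6, and O8 leads on to O4, which now bears the former H6.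

The forecaster reasoned that O6 would attack C2 while H6 passed over to O4, with no intermediate. It expected the two methyl groups to stabilise the carbonyl oxide and make C2 less avid for a nucleophile. The forecaster thought that these groups would also get in the way of the approaching oxygen. Both effects should push the barrier up. The forecaster reasoned that the ring oxygens would slightly reduce the nucleophilicity of O6, and it judged their influence to be modest. For the geometry, C2-O6 was expected to be long, since the attack should come well before C2 pyramidalises. The forecaster expected O4-H6 to be stretched well past a normal hydroxyl bond. The forecaster thought that the substituted carbon and the need to build charge at O4 would place the transition state in the middle of the path.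

Now the energies. Barriers are counted from the separated molecules; unless something else is named they are given in electronic energy, in the gas phase, at ωB97M-V/def2-TZVP//B3LYP-D3(BJ)/def2-SVP. Starting from the bound pair, the calculation gives a 10.7 kcal/mol barrier in electronic energy above the complex of the two partners at ωB97M-V/def2-TZVP//B3LYP-D3(BJ)/def2-SVP in the gas phase. The step then comes out with a -3.7 kcal/mol barrier in electronic energy above the separated molecules at ωB97M-V/def2-TZVP//B3LYP-D3(BJ)/def2-SVP in the gas phase. The blind forecast of 8.0 kcal/mol for the barrier in electronic energy above the separated molecules at ωB97M-V/def2-TZVP//B3LYP-D3(BJ)/def2-SVP in the gas phase was 11.7 kcal/mol too high. The minus sign means that the saddle point lies below the separated molecules, which first bind to a complex 14.4 kcal/mol below them. The step as a whole carries a reaction energy of -46.3 kcal/mol in electronic energy between the separate, relaxed molecules of the two sides at ωB97M-V/def2-TZVP//B3LYP-D3(BJ)/def2-SVP in the gas phase.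

What does reaching the saddle point cost each partner? The electronic distortion energy of partner A at B3LYP-D3(BJ)/def2-SVP in the gas phase, 16.7 kcal/mol, is smaller than that of partner B, 18.2 kcal/mol. Against these costs stands an electronic interaction energy of -43.1 kcal/mol between the two distorted partners at the transition state at B3LYP-D3(BJ)/def2-SVP in the gas phase. On the orbital side, the gap from the HOMO of partner B to the LUMO of partner A at B3LYP-D3(BJ)/def2-SVP, 5.3 eV, is smaller than the gap from the HOMO of partner A to the LUMO of partner B at B3LYP-D3(BJ)/def2-SVP, 7.5 eV.

Next come the lengths. The carbon-oxygen bond being made has C2-O6 measuring 1.42 Å at the product end of the path and C2-O6 measuring 2.07 Å at the transition state. The forecast of 1.95 Å for C2-O6 was 0.12 Å too short, which counts as a hit. For the proton on its way to O4, the optimised structures have O4-H6 measuring 0.97 Å at the product end of the path and O4-H6 measuring 1.30 Å at the transition state. The forecast of 1.30 Å for O4-H6 was exactly right, which counts as a hit. The bond that H6 gives up has O6-H6 measuring 0.99 Å at the reactant end of the path and O6-H6 measuring 1.15 Å at the transition state.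

That leaves the place of the transition state on the path. By bond order is meant the Wiberg bond order in the IAO basis, by charge the IAO charge, at B3LYP-D3(BJ)/def2-SVP. The computed saddle point carries a C2-O6 bond order of 0.30 at the transition state, an O4-H6 bond order of 0.38 and an O6-H6 bond order of 0.50. Beside these stands a C2-O8 bond order of 1.34. The attacking oxygen has O6 with a charge of -0.57 e at the reactant end of the path and O6 with a charge of -0.52 e at the transition state. The carbon under attack has C2 with a charge of 0.38 e at the reactant end of the path and C2 with a charge of 0.41 e at the transition state.

The motion across the saddle point is a single imaginary frequency of 764i cm-1. Of the stretching of the three forming and breaking bonds in the imaginary mode, O4-H6 makes up 55%, and of the stretching of the three forming and breaking bonds in the imaginary mode, O6-H6 makes up 41%. Along the path O4-H6 and O6-H6 change together. Along the path the bonds change in one stage. Bond by bond, C2-O6 stands at 31% of its change in bond order at the transition state, O4-H6 stands at 34% of its change in bond order and O6-H6 stands at 32% of its change in bond order. The three forming and breaking bonds have made 32% of their change in bond order on average, with a synchronicity of 0.98 at the transition state. The blind forecast that the transition state would be central does not hold: the saddle point is early.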